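A: Start from `CC(C)(C)O[C@H:5]([CH2:8][CH:3]=[CH2:1])[CH:6]=[CH2:4]`. C5 bears the tert-butoxy group and a hydrogen, and it is bonded both to the vinyl group made of C6 and C4 and to the methylene C8. C8 leads on to the second vinyl group, C3 and C1.

B: Two terminal alkenes, then, joined through C5 and C8. What changes?

A: The methylene ends meet: C1-C4 forms. Between the two alkenes, C8-C5 breaks. C1-C3 drops to a single bond and C6-C4 drops to a single bond. C3-C8 rises to a double bond and C5-C6 rises to a double bond. That leaves `CC(C)(C)O/[CH:5]=[CH:6]\[CH2:4][CH2:1][CH:3]=[CH2:8]`, with the oxygen now on an alkene carbon.

B: And the shape at the saddle point?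

A: There the reacting atoms form a ring of six atoms, a chair. The geometries were found at B3LYP-D3(BJ)/def2-SVP in the gas phase.

B: How high is the barrier there, and what do single points at the other levels give?

A: The convention comes ahead of any number: what follows is electronic energy at B3LYP-D3(BJ)/def2-SVP in the gas phase wherever nothing else is named, with each barrier counted from the reactant at its lowest located minimum. For this rearrangement the calculation finds a barrier of 31.6 kcal/mol in electronic energy above the reactant at its lowest located minimum at B3LYP-D3(BJ)/def2-SVP in the gas phase, and across the step a reaction energy of -5.0 kcal/mol in electronic energy between the separate, relaxed molecules of the two sides at B3LYP-D3(BJ)/def2-SVP in the gas phase.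

B: Keep the B3LYP-D3(BJ) name and take the other basis set.

A: The single points yield a barrier of 31.3 kcal/mol in electronic energy above the reactant at its lowest located minimum at B3LYP-D3(BJ)/6-31G(d)//B3LYP-D3(BJ)/def2-SVP in the gas phase. As a shift, going from B3LYP-D3(BJ)/def2-SVP to B3LYP-D3(BJ)/6-31G(d)//B3LYP-D3(BJ)/def2-SVP, in electronic energy in the gas phase, moves the barrier, counted from the reactant at its lowest located minimum, by 0.3 kcal/mol, which counts as about the same. Between the two sides stands a reaction energy of -4.7 kcal/mol in electronic energy between the separate, relaxed molecules of the two sides at B3LYP-D3(BJ)/6-31G(d)//B3LYP-D3(BJ)/def2-SVP in the gas phase.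

B: Then the remaining level. What does it give for both quantities?

A: Computed there is a barrier of 35.7 kcal/mol in electronic energy above the reactant at its lowest located minimum at M06-2X/def2-TZVP//B3LYP-D3(BJ)/def2-SVP in the gas phase, beside a reaction energy of -4.0 kcal/mol in electronic energy between the separate, relaxed molecules of the two sides at M06-2X/def2-TZVP//B3LYP-D3(BJ)/def2-SVP in the gas phase.

B: And against the geometry's own level?

A: For the barrier, going from B3LYP-D3(BJ)/def2-SVP to M06-2X/def2-TZVP//B3LYP-D3(BJ)/def2-SVP, in electronic energy in the gas phase, raises the barrier, counted from the reactant at its lowest located minimum, by 4.1 kcal/mol.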